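`CC(=O)O[C:1]1=[CH:3][C@H:2](C)[S:5](=O)(=O)[CH2:7]1`

C2-S5 and C7-S5 are the two bonds at issue in `CC(=O)O[C:1]1=[CH:3][C@H:2](C)[S:5](=O)(=O)[CH2:7]1>>CC(=O)O[C:1](/[CH:3]=[CH:2]\C)=[CH2:7].O=[S:5]=O`.

As drawn, from left to right, this step is a cheletropic loss of sulfur dioxide from a 3-sulfolene to a diene.

The reactant is a five-membered ring of one sulfur atom and four carbons. Its sulfur, S5, bears two oxygen atoms, each drawn with a double bond, and is bonded to C2 and to C7. C2 carries a methyl group and one hydrogen and is a stereocentre as drawn. C7 is a methylene carbon. C3 carries one hydrogen and is double-bonded to C1, which carries the acetoxy group through its oxygen.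

Two molecules stand on the product side. One is sulfur dioxide, S5 with its two oxygens and with no bond to carbon. The other is an open chain running C7, C1, C3, C2, with the acetoxy group on C1. C2-S5 and C7-S5 break. C2-C3 rises to a double bond, C1-C7 rises to a double bond, and C3-C1 drops to a single bond. C7 ends as a terminal methylene carbon, and C2 as an alkene carbon bearing the methyl group and one hydrogen, its stereocentre gone. Across C2-C3, the methyl group and C1 are drawn cis.

The energies are electronic, in the gas phase; the geometries come from B3LYP-D3(BJ)/def2-SVP and stay the same at both levels; reaction energies are differences between the separate, relaxed molecules of the two sides.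

The reaction energy of this step is 19.6 kcal/mol at M06-2X/def2-TZVP, 20.4 kcal/mol at ωB97M-V/def2-TZVP; that is a shift of +0.8 kcal/mol.

Within the class, over 493 counted steps, the median shift is +0.8 kcal/mol and eight of ten fall between +0.4 kcal/mol and +1.5 kcal/mol; this step is among those counted and lies inside that span.

For a further step in this class, the class's rule gives its reaction energy at ωB97M-V/def2-TZVP as the one at M06-2X/def2-TZVP plus 0.8 kcal/mol, usually to within 0.7 kcal/mol, as far as that span reaches from the median; what the margin covers is the shift's spread among the counted steps, not the error of either level.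

On this step 19.6 kcal/mol plus 0.8 kcal/mol gives 20.4 kcal/mol, which is the value computed at ωB97M-V/def2-TZVP to the tenth.

How often such an estimate holds was counted on some computed cases of the class; for further cases it may hold less often.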